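In `C[C@@H:7]1[CH:4]=[C:5](c2ccco2)[CH2:6][C:9]1=[O:2]>>C/[CH:7]=[CH:4]/[C:5](c1ccco1)=[CH2:6].[C-:9]#[O+:2]`, the left side is a ketone in a five-membered ring, and I start with what sits around its carbonyl carbon, C9. The ring holds five atoms: C9, C7, C4, C5 and C6. C9 carries O2 and has two ring neighbours, C7 and C6. C7 bears a methyl group and one hydrogen and is a stereocentre. C6 is a plain methylene with two hydrogens. The ring's one carbon-carbon double bond is C4-C5: C4 carries a hydrogen and is bonded to C7, while C5 carries the furan ring and is bonded to C6. The furan is attached through its carbon next to the furan oxygen. So the ketone carbon has a methyl-bearing carbon on one side and an unsubstituted methylene on the other, and the furan stands on the alkene carbon bonded to that methylene.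

Now read across to the right side. Two bonds break, C7-C9 and C6-C9, so C9 and O2 leave the ring as carbon monoxide. In the same step C7-C4 rises to a double bond, C5-C6 rises to a double bond and C4-C5 drops to a single bond. The four remaining ring carbons become an open diene chain, with the methyl group on C7, the furan ring on C5 and a methylene end at C6. The C7-C4 double bond is drawn with the methyl group and C5 on opposite sides. Each of the five ring carbons sits on a bond that changes, whereas the methyl group and the furan ring stay attached as they were. The question left for this one step is how high its saddle point stands.

Each number in a solvent rests on single points at the gas-phase geometries, in electronic energy at B3LYP-D3(BJ)/def2-SVP, and is set against the gas phase; the barrier is counted from the minimum at the reactant end of the path; up to 0.5 kcal/mol counts as about the same. In the calculation, this step has a barrier of 52.3 kcal/mol in the gas phase. With the conductor-like model, acetonitrile raises the barrier by 1.8 kcal/mol; toluene raises it by 1.0 kcal/mol. With SMD, acetonitrile raises the barrier by 3.1 kcal/mol; toluene raises it by 2.4 kcal/mol. Between the conductor-like model and SMD the barrier differs most for toluene: by 1.4 kcal/mol, SMD's being the higher. The furan ring stays attached at C5 from one end of the step to the other. By charge is meant the IAO charge. The labelled atoms are C7, C4, C5 and C6 of the ring, the carbonyl carbon C9 and its oxygen O2, and the bonds that change at them are C7-C9 and C6-C9, which break, C7-C4 and C5-C6, which rise to double bonds, C4-C5, which drops to a single bond, and C9-O2, drawn as a triple bond in carbon monoxide. At the transition state the labelled atoms bear 0.40 e less charge, signs aside, than at the reactant end of the path. Take 100 steps computed alike whose labelled atoms bear over 0.10 e less charge, signs aside, at the transition state: acetonitrile in the conductor-like model lowers the barrier in 31 of them, leaves it about the same in 36 and raises it in 33; this step is among the 33 with the higher barrier; in SMD acetonitrile raises this step's barrier.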